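`F[C:4]1=[CH:2][CH:6]=[CH:9][C@H:5]1[SiH3:7]`

The ring holds five carbon atoms. Fluorine sits on C4, and the silyl group sits on C5, the ring carbon next to it, which also bears a hydrogen atom. C5 is thus the one ring atom with four single bonds: to C4, to C9, to Si7 and to its hydrogen. C4 is doubly bonded to C2, C9 is doubly bonded to C6, and the single bond C2-C6 links the two double bonds. C2, C6 and C9 each carry one hydrogen atom, and Si7 carries three. The two ring neighbours of C5 differ: C4 bears the fluorine, and C9 bears a hydrogen atom.

The step as drawn is `F[C:4]1=[CH:2][CH:6]=[CH:9][C@H:5]1[SiH3:7]>>F[C:4]1=[CH:5][C@H:9]([SiH3:7])[CH:6]=[CH:2]1`.

The step drawn here, read from left to right, is a [1,5]-sigmatropic shift of a silyl group around a cyclopentadiene ring.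

The labels show what has to change. The Si7-C5 bond breaks and the Si7-C9 bond forms, which carries the silyl group from C5 to its ring neighbour C9. C5-C4 and C6-C2 each rise to a double bond, and C9-C6 and C2-C4 each drop to a single bond. On the right-hand side of the drawing, fluorine is still on C4, C5 and C9 each keep their hydrogen atom, and C9 is now the ring atom with four single bonds, joined to C4 through C5.

The drawing leaves several things open. How high is the barrier? Does the path run in one stage or in several? Where along the stretch in which the bonds change does the transition state lie? And how do the distances from silicon to C5 and to C9 stand at that point?

In the calculation, what follows is electronic energy at B3LYP-D3(BJ)/def2-SVP in the gas phase wherever nothing else is named, with each barrier counted from the minimum at the reactant end of the path. Likewise, by bond order is meant the Wiberg bond order in the IAO basis, by charge the IAO charge.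

The path has a single stage, and the transition state lies at 47% of the stretch of the path in which the bonds change. Judged by how far the bond changes have come, the transition state is central.

At that saddle point, the atoms to look at are Si7 and its old and new ring carbons. At 47% of the stretch of the path in which the bonds change the electronic energy at B3LYP-D3(BJ)/def2-SVP in the gas phase is 15.1 kcal/mol above the minimum at the reactant end of the path, with Si7-C9 at 2.15 Å (bond order 0.43), Si7-C5 at 2.14 Å (0.44).

For the step as a whole, the calculation gives a barrier of 15.1 kcal/mol in electronic energy above the minimum at the reactant end of the path at B3LYP-D3(BJ)/def2-SVP in the gas phase, and beside it stands a barrier of 13.6 kcal/mol in electronic energy above the minimum at the reactant end of the path at ωB97M-V/def2-TZVP//B3LYP-D3(BJ)/def2-SVP in the gas phase.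

At what point of the stretch does each of the two silicon bonds reach the midpoint of its change? Si7-C9 reaches half of its change at 47% of the stretch of the path in which the bonds change, and Si7-C5 reaches half of its change at 48% of that stretch.

The next place to look is the close of the stretch, at the same two bonds. At 98% of the stretch of the path in which the bonds change the electronic energy at B3LYP-D3(BJ)/def2-SVP in the gas phase is 2.1 kcal/mol above the minimum at the reactant end of the path, with Si7-C9 at 1.94 Å (bond order 0.78), Si7-C5 at 2.57 Å (0.07). The point at 98% of that stretch is not the path's end: its energy stands 3.1 kcal/mol above the minimum at the product end of the path. The step has a reaction energy of -1.0 kcal/mol in electronic energy between the minima at the two ends of the path at B3LYP-D3(BJ)/def2-SVP in the gas phase.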